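`c1ccc([C:6]#[N+:4][S-:5])cc1.C/[CH:1]=[CH:9]/CC#N`

I start with what is drawn. C6 carries a phenyl ring and is triply bonded to N4. N4 has just two neighbours, C6 and S5. N4 carries the formal plus charge and S5 carries the formal minus charge. In the other molecule C1 and C9 share a double bond. Each of these two carbons carries one hydrogen and one carbon group. On C1 that group is a methyl group. On C9 it is a methylene that leads on to a cyano group.

Here is the whole step: `c1ccc([C:6]#[N+:4][S-:5])cc1.C/[CH:1]=[CH:9]/CC#N>>C[C@H:1]1[S:5][N:4]=[C:6](c2ccccc2)[C@@H:9]1CC#N`

As drawn, from left to right, this step is a 1,3-dipolar cycloaddition of a nitrile sulfide to an alkene.

Now I read the bonds. C6-C9 forms. S5-C1 forms. Each alkene carbon gets one new partner, so the two molecules become one. C9-C1 drops to a single bond. C6-N4 is drawn triple on the left and double on the right. The product as drawn holds a five-membered ring of one sulfur, one nitrogen and three carbons. The phenyl ring stays on C6, the methyl group stays on C1, and the cyano group stays one carbon away from C9. C1 and C9 are drawn as stereocentres in the product.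

That settles the drawing. What I want to know now is where the transition state lies and how high it stands. I fix my terms. By bond order is meant the Wiberg bond order in the IAO basis. The setting, unless another is named: electronic energy, B3LYP-D3(BJ)/def2-SVP, the gas phase, with a barrier measured from the complex of the two partners.

I put my eye on C6 and C9, and on S5 and C1. 26% into the stretch of the path in which the bonds change, the electronic energy at B3LYP-D3(BJ)/def2-SVP in the gas phase stands at 14.9 kcal/mol above the complex of the two partners; C6-C9 is 2.40 Å long (bond order 0.16), S5-C1 is 2.78 Å long (0.17).

Where does the transition state lie? 37% of the stretch of the path in which the bonds change lies before the transition state.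

How far have the two forming bonds come there? Early or late is judged here by the bond orders: on average the two forming bonds have come 30% of their way at the transition state (early under 40%, late over 60%), which makes it early; the place on the way, in per cent of the stretch, is a second measure.

How high does it stand? The calculation gives a barrier that comes to 16.2 kcal/mol above the complex of the two partners, in electronic energy at B3LYP-D3(BJ)/def2-SVP in the gas phase. Right beside it I place a barrier that comes to 18.8 kcal/mol above the complex of the two partners, in electronic energy at ωB97M-V/def2-TZVP//B3LYP-D3(BJ)/def2-SVP in the gas phase.

The path runs in one stage.

I return to C6-C9 and S5-C1. 76% into the stretch of the path in which the bonds change, the electronic energy at B3LYP-D3(BJ)/def2-SVP in the gas phase stands at 4.2 kcal/mol below the complex of the two partners; C6-C9 is 1.72 Å long (bond order 0.84), S5-C1 is 2.38 Å long (0.73). The path goes on beyond the point at 76% of that stretch: the energy there is still 27.9 kcal/mol above the minimum at the product end of the path. I note a reaction energy that comes to -32.1 kcal/mol between the minima at the two ends of the path, in electronic energy at B3LYP-D3(BJ)/def2-SVP in the gas phase. With the geometries unchanged, a better level, ωB97M-V/def2-TZVP, gives this step a reaction energy of -41.2 kcal/mol.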